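`C[Si](C)(C)O[CH2:2][C:1][Cl:7]`

Reacting atoms first. C1 bears a chlorine, Cl7, and C2 next to it bears a trimethylsilyloxy group through oxygen, plus two hydrogens, one of them H2. The step as drawn: `C[Si](C)(C)O[CH2:2][C:1][Cl:7]>>C[Si](C)(C)O/[CH:2]=[CH:1]/[Cl:7]`. As drawn, from left to right, this step is a 1,2-shift of hydrogen in a singlet carbene.

On the left stands `C[Si](C)(C)O[CH2:2][C:1][Cl:7]`, a silyl ether of a two-carbon chain whose end carbon C1 has two bonds, to C2 and to Cl7, and carries no hydrogen. On the right stands `C[Si](C)(C)O/[CH:2]=[CH:1]/[Cl:7]`, an alkene with Cl7 on one carbon and the silyloxy oxygen on the other, each of the two carbons also holding one hydrogen. H2 passes from C2 to C1: the new bond on the product side is H2-C1, and H2-C2 is lost. C2-C1 rises to a double bond.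

A reaction energy is the difference between the reactant and the product, each at its lowest located minimum; all energies are electronic energies in the gas phase; both levels are run on one set of geometries, from B3LYP-D3(BJ)/def2-SVP. From B3LYP-D3(BJ)/def2-SVP to B3LYP-D3(BJ)/def2-TZVP this step's reaction energy goes from -62.9 kcal/mol to -60.3 kcal/mol: the reaction energy shifts by +2.6 kcal/mol. Among the 117 steps counted for this class, the median shift is +1.5 kcal/mol and eight of ten fall between +0.7 kcal/mol and +2.2 kcal/mol; among those counted, this step lies over that span. For a further step in this class, the class's rule gives that step's reaction energy at B3LYP-D3(BJ)/def2-TZVP as the one at B3LYP-D3(BJ)/def2-SVP plus 1.5 kcal/mol; 0.8 kcal/mol is the margin, as far as that span reaches from the median; what the margin covers is the shift's spread among the counted steps, not the error of either level. This step by the rule: -62.9 kcal/mol plus 1.5 kcal/mol comes to -61.4 kcal/mol, where B3LYP-D3(BJ)/def2-TZVP gives -60.3 kcal/mol; the two values lie 1.1 kcal/mol apart, outside the margin.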